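Let us begin at the reactant end of the path, with the reaction as drawn on the board: `[CH:6]#[N+:3][CH2-:7].Fc1cc(F)cc([C:8]#[N:4])c1>>Fc1cc(F)cc([C:8]2=[N:4][CH2:7][N:3]=[CH:6]2)c1`. As drawn, from left to right, this step is a 1,3-dipolar cycloaddition of a nitrile ylide to a nitrile.

We take the left side slowly. One molecule is a short chain of three heavy atoms. C6 carries one hydrogen and a triple bond to N3, and N3 bears the formal positive charge. N3 is also joined to C7, a methylene end that bears the formal negative charge. The other molecule is a benzene ring with two fluorine atoms and a cyano group, and the fluorine atoms stand meta to that group. C8 is the carbon of the cyano group, and N4 is its nitrogen.

Now the right side. The molecule there holds a five-membered ring beside the ring with the two fluorine atoms. Going round the new ring we meet C8, N4, C7, N3 and C6. Two bonds form, C6-C8 and C7-N4. C8-N4 and C6-N3 are each drawn triple on the left and double on the right. The formal charges on N3 and C7 are gone from the drawing, C6 keeps its hydrogen, and C7 keeps its two.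

The drawing leaves open where the transition state lies, how high it stands, what the two forming bonds look like beyond it, and how much energy separates the two ends of the path. We need our conventions for these. For the numbers, the level is B3LYP-D3(BJ)/def2-SVP in the gas phase and the energies are given in electronic energy, unless something else is named; a barrier is counted from the complex of the two partners. Watching C6-C8 and C7-N4 takes a convention too: bond orders are Wiberg bond orders in the IAO basis and charges are IAO charges. The path runs in one stage.

Where does the transition state lie? The transition state comes at 36% of the stretch of the path in which the bonds change, and the two forming bonds have made 23% of their change in bond order at the transition state, on average: by that measure (under 40% early, over 60% late) it is early; where it lies on the way, in per cent of the stretch, is another measure.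

How high does it stand? The calculation finds a barrier of 12.3 kcal/mol in electronic energy above the complex of the two partners at B3LYP-D3(BJ)/def2-SVP in the gas phase. Right beside it we write a barrier of 13.1 kcal/mol in electronic energy above the complex of the two partners at ωB97M-V/def2-TZVP//B3LYP-D3(BJ)/def2-SVP in the gas phase.

What lengths and bond orders do C6-C8 and C7-N4 have on the far side of the transition state? At 48% of the stretch of the path in which the bonds change the electronic energy at B3LYP-D3(BJ)/def2-SVP in the gas phase is 10.2 kcal/mol above the complex of the two partners, with C6-C8 at 2.11 Å (bond order 0.45), C7-N4 at 2.24 Å (0.37).

And how do the same two bonds stand near the close of that stretch? At 99% of that stretch the energy is -45.2 kcal/mol, with C6-C8 at 1.54 Å (bond order 1.01), C7-N4 at 1.58 Å (0.96). At 99% of that stretch the path is not yet at its end: the energy there lies 11.6 kcal/mol above the minimum at the product end of the path. For the two ends of the path, we write down a reaction energy in electronic energy between the minima at the two ends of the path at B3LYP-D3(BJ)/def2-SVP in the gas phase that comes to -56.8 kcal/mol.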